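How high is the barrier when a ruthenium alkylidene meets the alkene it already holds on the metal? Let us begin with the drawing of the step.

`[Ru:4]<-1([Cl:5])(=[CH:1]C)([Cl:2])(<-[CH2:6]=[CH:3]1C[C@H]1C(N(C2(C=CC(C=C2)=O)OC1)C(C)C)=O)<-[C]1N(CCN1c1c(cc(C)cc1C)C)c1c(cc(C)cc1C)C>>[Ru:4]1([Cl:5])([C@@H:3](C[C@@H]2COC3(N(C(C)C)C2=O)C=CC(C=C3)=O)[CH2:6][C@@H:1]1C)(<-[C]1N(c2c(C)cc(cc2C)C)CCN1c1c(cc(C)cc1C)C)[Cl:2]`

The step is a cycloaddition of a bound alkene to a ruthenium-carbon double bond. As drawn, C1-C6 forms; the side-on hold of the alkene gives way to a bond from C3 to Ru4. The ligands on Ru4 at the start include a dimesityl imidazolidinylidene carbene and two chloride ligands. Ru4 also carries an ethylidene through C1, the carbon that joins C6 in the new bond. In the alkene, C6 is a terminal methylene, and C3 bears a methylene link to the main ring of the substrate. That ring is a six-membered lactam that also holds an oxygen, with an isopropyl group on its nitrogen and a spiro cyclohexadienone.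

In the end drawing, Ru4, C1, C6 and C3 make a four-membered ring. The methyl group stays on C1, the side chain stays on C3, and the carbene and both chlorides remain on the metal. The drawing also fixes the configuration at C1 and at C3.

The drawing leaves several matters open. How far apart are C1 and C6 at the transition state? Does the alkene bond stretch before the ring is finished? Does C6 stay within reach of the metal once it has joined C1? What happens to the angle between the chlorides, and to the angle at the metal between C1 and C3? How far does the end lie from the start?

Both geometries and energies rest on OrbMol v2, which is a neural network potential; OrbMol v2 approximates ωB97M-V/def2-TZVPD, and a small network taught at this level on similar steps corrected energies and geometries alike.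

Take the carbon framework of the new ring. At the top of the barrier C1-C6 is 2.19 Å, in the final form 1.57 Å. C3-C6 moves from 1.36 Å through 1.40 Å at the top of the barrier to 1.59 Å.

Now turn to the contacts with the metal. At the top of the barrier Ru4-C3 is 2.14 Å, in the final form 1.94 Å. Ru4-C1 is 1.82 Å in the starting form, 1.84 Å at the top of the barrier and 1.96 Å in the final form. At the end C6 is within reach of Ru4, a contact that is not drawn. At the top of the barrier Ru4-C6 is 2.30 Å, in the final form 2.20 Å.

The angles at the metal complete the shape. The angle C1-Ru4-C3 moves from 106° in the starting form to 98° at the top of the barrier and to 88° in the final form. The angle Cl5-Ru4-Cl2 is 174° in the starting form, 174° at the top of the barrier and 176° in the final form.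

The energies come last.

The measure is gas-phase electronic energy, from the starting minimum.

The forward path takes a climb of 1.3 kcal/mol to the saddle point.

The barrier is that of one starting conformer.

The end lies 5.6 kcal/mol below the start. One barrier of the step, forward or back, lies near the method's error. All three points were calculated with paired spins, as a singlet. The electronic energies hold no zero-point energy.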